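Question: for the rearrangement `C[O:1][CH2:3][N:7](N)[NH:6]C>>C[O:1][N:7](N)[CH2:3][NH:6]C`, how far does the computed barrier differ among the levels applied to it?

Answer. The bonds change within a ring of four atoms at the saddle point, made up of O1, C3, N6 and N7. In the reactant `C[NH:6][N:7](N)[CH2:3][O:1]C` the methylene carbon C3 carries the methoxy oxygen O1 and is joined to N7. N7 in turn bears an amino group and the methylamino nitrogen N6. In the product `C[NH:6][CH2:3][N:7](N)[O:1]C` the two substituents have changed places. O1 now sits on N7, and N6 sits on C3, while C3 and N7 stay joined throughout. Reading the two drawings side by side gives the list of changes. C3-O1 breaks and N7-N6 breaks. C3-N6 forms and N7-O1 forms. Two bonds break and two bonds form in the same step, and the methyl groups and the amino group on N7 take no part.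

What does such an exchange cost, and how does the answer depend on the level that is asked? The saddle point and the minima on both sides of it were optimised once, and every other level is a single point on those geometries. The convention for the energies comes next: the level is B3LYP-D3(BJ)/def2-SVP in the gas phase and the energies are given in electronic energy, unless something else is named; a barrier is counted from the minimum at the reactant end of the path.

The shifts are taken one level after another, beginning with the dispersion term, which is the only thing separating the geometry's own level from its plain counterpart. For this saddle point, at B3LYP-D3(BJ)/def2-SVP, in electronic energy, the D3(BJ) dispersion term moves the barrier, counted from the minimum at the reactant end of the path, by 0.7 kcal/mol, which counts as about the same. What happens on changing both the functional and the basis set? In the calculation, going from B3LYP-D3(BJ)/def2-SVP to M06-2X/def2-TZVP//B3LYP-D3(BJ)/def2-SVP, in electronic energy in the gas phase, raises the barrier, counted from the minimum at the reactant end of the path, by 8.4 kcal/mol. For the remaining level, going from B3LYP-D3(BJ)/def2-SVP to ωB97M-V/def2-TZVP//B3LYP-D3(BJ)/def2-SVP, in electronic energy in the gas phase, raises the barrier, counted from the minimum at the reactant end of the path, by 5.9 kcal/mol.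

How high, then, is the barrier itself at each of these levels? Computed for the four-atom exchange, on the geometries optimised at B3LYP-D3(BJ)/def2-SVP, the saddle point's and those of the minima on both sides, the barrier in electronic energy above the minimum at the reactant end of the path in the gas phase comes to 70.8 kcal/mol at B3LYP-D3(BJ)/def2-SVP, 71.5 kcal/mol at B3LYP/def2-SVP, 79.2 kcal/mol at M06-2X/def2-TZVP and 76.7 kcal/mol at ωB97M-V/def2-TZVP.

What remains is the energy difference between `CNN(N)COC` and `CNCN(N)OC`. The geometry's own level yields a reaction energy in electronic energy between the minima at the two ends of the path at B3LYP-D3(BJ)/def2-SVP in the gas phase that comes to 10.9 kcal/mol. Leaving out the dispersion term, one obtains a reaction energy in electronic energy between the minima at the two ends of the path at B3LYP/def2-SVP//B3LYP-D3(BJ)/def2-SVP in the gas phase that comes to 11.1 kcal/mol. The third level returns a reaction energy in electronic energy between the minima at the two ends of the path at M06-2X/def2-TZVP//B3LYP-D3(BJ)/def2-SVP in the gas phase that comes to 11.4 kcal/mol. The fourth level has a reaction energy in electronic energy between the minima at the two ends of the path at ωB97M-V/def2-TZVP//B3LYP-D3(BJ)/def2-SVP in the gas phase that comes to 10.8 kcal/mol.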